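To the forecaster, the first thought on seeing `C/[N:9]=[C:1](\N)[N:3](N)[CH2:6]N` and `C[N:9](/[C:1](N)=[N:3]/N)[CH2:6]N` was that the aminomethyl carbon would have to sit between two nitrogens at once. The drawn structures show what has to change. In the reactant C6 is bonded to N3, and C1 holds a double bond to N9. In the product C6 is bonded to N9, and the double bond of C1 goes to N3. So C6-N9 forms and C6-N3 breaks. C1-N9 drops to a single bond, and N3-C1 rises to a double bond. The four reacting atoms, C1, N3, C6 and N9, make a ring of four atoms at the transition state.

The forecaster reasoned that so tight a ring would let C6 overlap only poorly with the lone pairs of both nitrogens. A costly saddle point was therefore expected. The forecaster thought that the amino group on C6 would donate into the two partial bonds, and it reasoned that this help should bring the barrier down and allow a stretched geometry. The forecaster judged that the amino group on N3 and the methyl group on N9 would balance each other as donors. The transition state was therefore expected to be central. The forecaster argued that N9 would have to rehybridise to accept C6, so the forming bond should be somewhat the longer of the two. Both bonds were expected to be stretched beyond ordinary single-bond lengths.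

The geometry comes before the energies. The calculation gives 2.45 Å for C6-N9 and 2.39 Å for C6-N3 at the transition state. A word on definitions is needed for the bond orders: by bond order is meant the Wiberg bond order in the IAO basis, by charge the IAO charge, at B3LYP-D3(BJ)/def2-SVP on the data set's geometries. The calculation gives a C6-N9 bond order of 0.22 at the transition state and a C6-N3 bond order of 0.25. For the two bonds inside the amidine unit it gives an N3-C1 bond order of 1.33 and a C1-N9 bond order of 1.45. On how far each sigma bond has come: C6-N9 has made 23% of its change in bond order, and C6-N3 has made 74% of its change in bond order. For the pair as a whole, the two forming and breaking bonds have made 48% of their change in bond order on average. The charges found by the calculation are -0.02 e on C6, -0.42 e on N3 and -0.45 e on N9.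

The question of height needs a convention: unless something else is named, an energy here is an electronic energy at B3LYP-D3/TZVP in the gas phase, and a barrier is counted from the reactant as the data set optimised it on its own. The energies are the RGD1 data set's own, at B3LYP-D3/TZVP; the set assigned the saddle point to this reaction with a trained classifier and reports no path followed from it at a DFT level; bond orders and charges are ours, at B3LYP-D3(BJ)/def2-SVP on the data set's geometries. For the forward direction the calculation gives a barrier of 52.4 kcal/mol in electronic energy at B3LYP-D3/TZVP in the gas phase (above the reactant as the data set optimised it on its own). The balance between the two sides is given as a reaction energy of -1.3 kcal/mol in electronic energy at B3LYP-D3/TZVP in the gas phase (between the molecules of the two sides, each as the data set optimised it on its own). For the back reaction the calculation gives a reverse barrier of 53.7 kcal/mol in electronic energy at B3LYP-D3/TZVP in the gas phase (above the product as the data set optimised it on its own).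

The verdicts can now be taken item by item. On the height of the saddle point: the blind forecast of 36.0 kcal/mol for the barrier in electronic energy at B3LYP-D3/TZVP in the gas phase (above the reactant as the data set optimised it on its own) came out 16.4 kcal/mol too low. On where the saddle point lies between the two sides: the blind forecast that the transition state would be central holds: the transition state is central. On the forming bond: the blind forecast of 2.12 Å for C6-N9 at the transition state came out 0.33 Å too short. On the breaking bond: the forecast of 2.05 Å for C6-N3 came out 0.34 Å too short.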